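`C[C@@:1]1(c2ccncc2)[CH2:5][CH:6]=[N:7]1>>C/[C:1](c1ccncc1)=[N:7]\[CH:6]=[CH2:5]`

`C[Si](C)(C)C[C@@:1]1(C)[CH2:5][CH:6]=[N:7]1>>C[Si](C)(C)C/[C:1](C)=[N:7]/[CH:6]=[CH2:5]`

The pair shown is made of two reactions of a single class: each time, from left to right as drawn, a four-electron ring opening of a 1-azetine.

The single change between the two structures is the group on C1: a 4-pyridyl ring in the 4-pyridyl member, a (trimethylsilyl)methyl group in the (trimethylsilyl)methyl member. Left-hand side of each: a four-membered ring of three carbons and one nitrogen. Its atoms are C1, C5, C6 and N7 in that sequence round the ring, with C6-N7 drawn double and C1 bonded to both C5 and N7. Right-hand side of each: an open chain of C1, N7, C6 and C5, ending in a methylene at C5. C1-C5 breaks, and the ring is gone with it. C5-C6 rises to a double bond, N7-C1 rises to a double bond, and C6-N7 drops to a single bond. The changed group sits directly on C1 on both sides, an atom whose bonds change: a ring carbon on the left, a chain carbon double-bonded to N7 on the right. In the 4-pyridyl member, C1 is attached to the ring carbon opposite the ring nitrogen. In the (trimethylsilyl)methyl member, a methylene stands between C1 and the silicon.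

Neither kind of energy has structures of its own: structures and harmonic frequencies are those of B3LYP-D3(BJ)/def2-SVP; what is compared throughout is the reaction energy at B3LYP-D3(BJ)/def2-SVP in the gas phase; either member's reaction energy is a difference between the reactant and the product, each at its lowest located minimum: right-hand side less left-hand side; which member has the lower, that is the more negative, reaction energy is said only for differences above 1.0 kcal/mol; the conditions behind a free energy are an ideal gas at 1 atm for each molecule, and 298.15 K.

The 4-pyridyl member has a reaction energy of -11.7 kcal/mol in electronic energy, the (trimethylsilyl)methyl member one of -11.7 kcal/mol; the two are the same to the tenth: too close to call.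

In free energy, -13.5 kcal/mol is computed as the reaction energy of the 4-pyridyl member, -15.4 kcal/mol as that of the (trimethylsilyl)methyl member; the difference comes to 1.9 kcal/mol, and the lower value belongs to the (trimethylsilyl)methyl member.

Subtracting the 4-pyridyl member's reaction energy from the (trimethylsilyl)methyl member's gives the energy of a formal exchange: the (trimethylsilyl)methyl member's reaction forwards, the 4-pyridyl member's backwards.

From electronic energy to free energy, -1.8 kcal/mol is the shift of the 4-pyridyl member's reaction energy and -3.7 kcal/mol that of the (trimethylsilyl)methyl member's; the difference reads 0.0 kcal/mol in electronic energy and -1.9 kcal/mol in free energy and so changes by 1.9 kcal/mol.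

For this class the count runs over 313 pairs, which draw on 264 reactions: one reaction energy shifts by 1.5 kcal/mol and a pair's difference by 0.4 kcal/mol (median sizes); in eight pairs out of ten the difference changes by 1.0 kcal/mol at most; a lower member can be named in electronic energy in 232 pairs: in free energy the same member is lower in 198, the other in none, and the call is too close in 34; the pairs counted for the class include this pair.

If a further pair from the class is to be judged, the difference in free energy can be put equal to the one in electronic energy, a rule that is off by 1.0 kcal/mol or less eight times out of ten; the ranking is kept in 198 of 232 ranked pairs; single reaction energies are shifted at least twice as much, 1.5 kcal/mol against 0.4 kcal/mol in the median; the accuracy of the harmonic treatment is not what these counts test.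

For this pair the rule is off by 1.9 kcal/mol, a miss outside the 1.0 kcal/mol that covers eight pairs in ten; no ranking can be given in electronic energy; in free energy the (trimethylsilyl)methyl member is the lower.

How often such an estimate holds was counted on some computed cases of the class; for further cases it may hold less often.

The electronic reaction energies are better taken from ωB97M-V/def2-TZVP, which on the same geometries gives -4.7 kcal/mol for the 4-pyridyl member and -7.0 kcal/mol for the (trimethylsilyl)methyl member. By those values the (trimethylsilyl)methyl member has the lower reaction energy.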